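I start with what is drawn: `CC/[N:7]=[C:2](\C)[N:3](c1ccco1)[C:6](C)=O>>CC[N:7](/[C:2](C)=[N:3]/c1ccco1)[C:6](C)=O`. N3 carries the acetyl group through C6, and it also carries a 2-furyl ring. C2 sits between N3 and N7 and bears a methyl group. N7 bears an ethyl group. I read the change off the two sides. C6-N7 forms and C6-N3 breaks, so the acetyl group moves from one nitrogen to the other. C2-N7 drops to a single bond, and N3-C2 rises to a double bond.

The other member starts from `CC/[N:7]=[C:2](\C)[N:3]([C:6](C)=O)C1CC1`. A cyclopropyl group stands on N3 in place of the 2-furyl ring. Nothing else differs. The varied group therefore sits directly on an atom that loses a bond.

The forecaster reasoned that N3 would take on negative character as C6 leaves. It expected the 2-furyl ring to take up that density through its pi system. It argued that the ring would already compete with the acetyl group for the N3 lone pair in the reactant. The cyclopropyl group was thought to push density toward N3 and to offer no pi system to absorb the charge. The forecaster concluded that the 2-furyl member would have the lower barrier. It also guessed a size for the gap.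

Barriers are counted from the reactant at its lowest located minimum; unless something else is named they are given in electronic energy, in the gas phase, at ωB97M-V/def2-TZVP//B3LYP-D3(BJ)/def2-SVP. The blind forecast that the 2-furyl member would have the lower barrier holds: the barrier in electronic energy above the reactant at its lowest located minimum at ωB97M-V/def2-TZVP//B3LYP-D3(BJ)/def2-SVP in the gas phase for the 2-furyl member, 27.8 kcal/mol, is lower than that for the cyclopropyl member, 32.7 kcal/mol. On the size of the gap, the blind forecast of 3.0 kcal/mol for the gap by which the 2-furyl member would lie below the other, both barriers taken in electronic energy above the reactant at its lowest located minimum at ωB97M-V/def2-TZVP//B3LYP-D3(BJ)/def2-SVP in the gas phase, came out 1.9 kcal/mol too small, which counts as a hit. Side by side, the barrier in electronic energy above the reactant at its lowest located minimum at ωB97M-V/def2-TZVP//B3LYP-D3(BJ)/def2-SVP in the gas phase of the 2-furyl member lies 4.9 kcal/mol below that of the cyclopropyl member.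

Now I go to the transition states. By bond order is meant the Wiberg bond order in the IAO basis, by charge the IAO charge, at B3LYP-D3(BJ)/def2-SVP. I ask about C6-N3, the bond on the changed atom, and then C6-N7. C6-N3 and C6-N7 are about equally far along at the transition state of the 2-furyl member.

Next, how evenly do the bonds change? The 2-furyl member shows a synchronicity of 0.98 at the transition state of the 2-furyl member. The cyclopropyl member shows a synchronicity of 0.93 at the transition state of the cyclopropyl member. The two members are about the same in the mean share of their change in bond order that the two forming and breaking bonds have made and the charge on C6, all at the transition state. I also note the place on the path: the transition state is central in both members.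

Now the nitrogens, starting with the one that bears the varied group. The charge on N3 at the transition state of the 2-furyl member, -0.25 e, is more negative than that at the transition state of the cyclopropyl member, -0.22 e. At the other nitrogen, the 2-furyl member has a charge of -0.24 e on N7 at the transition state of the 2-furyl member. The cyclopropyl member has a charge of -0.26 e on N7 at the transition state of the cyclopropyl member.

Where does the step end? The reaction energy in electronic energy between the separate, relaxed molecules of the two sides at ωB97M-V/def2-TZVP//B3LYP-D3(BJ)/def2-SVP in the gas phase for the 2-furyl member, -4.0 kcal/mol, is lower than that for the cyclopropyl member, -2.0 kcal/mol.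

Last, the two barriers again: the barrier in electronic energy above the reactant at its lowest located minimum at B3LYP-D3(BJ)/def2-SVP in the gas phase for the 2-furyl member, 24.4 kcal/mol, is lower than that for the cyclopropyl member, 29.9 kcal/mol.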